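Which bonds have to be made and which broken, atom label by atom label? You read that off the reaction as drawn: `O=[c:5]1[o:3][n:1][c:7](-[c:4]2ccc(C3CC3)cc2)[o:9]1>>O=[C:5]=[O:3].c1c[c:4]([N:1]=[C:7]=[O:9])ccc1C1CC1`. The step drawn here, read from left to right, is a loss of carbon dioxide from a dioxazolone to an isocyanate (the Lossen type).

What is the molecule on the left? It is a five-membered ring of C5, O3, N1, C7 and O9, in that order, and C5 carries a further oxygen outside the ring as a carbonyl group. C7 carries a benzene ring through C4, and that benzene ring has a cyclopropyl group at the position opposite C4. What stands on the right? You find two molecules: `O=[C:5]=[O:3]`, in which C5 holds O3 and the carbonyl oxygen, and the isocyanate `[O:9]=[C:7]=[N:1][c:4]1ccc(C2CC2)cc1`, in which C4 is bonded to N1 and the chain runs on through C7 to O9.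

Now count the bonds. One bond is new: C4-N1 forms. Three are gone: C4-C7 breaks, N1-O3 breaks and C5-O9 breaks. Where do you cut the ring? You cut it at N1-O3 and at C5-O9, which leaves C5 with O3 in one fragment and N1 with C7 and O9 in the other. C4 passes from C7 to N1. On the product side, C7-O9 rises to a double bond, and O3-C5 rises to a double bond. What sits at the reacting atoms? C4 is a carbon of the benzene ring with two ring neighbours, and none of C4, N1, C5 or C7 carries a hydrogen.

Electronic energies in the gas phase are used throughout; only the level of the energy changes: the geometries are those of B3LYP-D3(BJ)/def2-SVP; each reaction energy is taken between the separate, relaxed molecules of the two sides. This step's reaction energy is -39.9 kcal/mol at B3LYP-D3(BJ)/def2-SVP and -36.9 kcal/mol at ωB97M-V/def2-TZVP: the reaction energy shifts by +3.0 kcal/mol. For this class (256 counted steps), the same change of level shifts the reaction energy by +3.1 kcal/mol in the median, by +2.8 kcal/mol to +3.5 kcal/mol in eight of ten; this step is among those counted and lies inside that span. For a further step in this class, the estimate of the reaction energy at ωB97M-V/def2-TZVP is the value at B3LYP-D3(BJ)/def2-SVP plus 3.1 kcal/mol, with a margin of 0.4 kcal/mol, as far as that span reaches from the median; that margin is on the change of level alone. This step by the rule: -39.9 kcal/mol plus 3.1 kcal/mol comes to -36.8 kcal/mol; the value computed at ωB97M-V/def2-TZVP is -36.9 kcal/mol, 0.1 kcal/mol away, inside the margin.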